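On first sight of the structures the forecaster thought of the ring as a four-carbon part and of the triple bond as a two-carbon part. The step as drawn is `COC(=O)[c:8]1oc(=O)[cH:6][cH:7][cH:2]1.CO[C:9]#[CH:1]>>COC(=O)[C@@:8]12OC(=O)[C@@H:6]([CH:7]=[CH:2]1)[C:9](OC)=[CH:1]2`. The step drawn here, read from left to right, is a Diels-Alder reaction of a 2-pyrone with an alkyne. Partner A is `COC(=O)[c:8]1[cH:2][cH:7][cH:6]c(=O)o1`, which bears C2, C6, C7 and C8, and partner B is `[CH:1]#[C:9]OC`, which bears C1 and C9.

The drawing itself shows a six-membered ring with one oxygen. C8 stands next to that oxygen and bears the ester group, and C6 is bonded to the lactone carbonyl carbon. In the other molecule, C9 bears the methoxy group and C1 is the terminal carbon, with one hydrogen. Two bonds form, C6-C9 and C8-C1, and a bridged bicyclic lactone results. In the product, C6-C7 and C2-C8 are drawn as single bonds, C7-C2 is drawn as a double bond, and C9-C1 has gone from a triple to a double bond.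

The forecaster reasoned that the lactone carbonyl and the ester group left partner A poor in electrons with a low empty orbital. It reasoned that the methoxy group pushed electron density onto C1 and made C1 the nucleophilic end. The forecaster expected C1 to reach for C8 as the carbon with the largest share of the accepting orbital. The forecaster argued that this polarity would bring C8-C1 well forward at the transition state and leave C6-C9 trailing at a clearly greater length. The forecaster judged that an alkyne would be a sluggish partner because it lacks the easy pyramidalization of an alkene. Partner A should also have to surrender part of the stabilization of its ring. The forecaster thought these two costs would weigh against the favourable match of the partners in the height of the barrier. One bond advanced and the other only starting should place the transition state at a central point on the path.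

The optimised saddle point has a single imaginary frequency of 506i cm-1. At the carbon beside the lactone carbonyl, the structure has C6-C9 measuring 2.24 Å at the transition state. The forecast of 2.55 Å for C6-C9 came out 0.31 Å too long. At the carbon that bears the ester group, the structure has C8-C1 measuring 2.24 Å. The forecast of 2.12 Å for C8-C1 came out 0.12 Å too short, which counts as a hit. The end of the path has C6-C9 measuring 1.52 Å at the product end of the path and C8-C1 measuring 1.52 Å.

How far have the bonds come at the saddle point? By bond order is meant the Wiberg bond order in the IAO basis, by charge the IAO charge, at B3LYP-D3(BJ)/def2-SVP. The two forming bonds show a bond order of 0.30 for C6-C9 at the transition state and a bond order of 0.31 for C8-C1. The ring carbons show a bond order of 1.45 for C7-C2, a bond order of 1.40 for C6-C7 and a bond order of 1.35 for C2-C8. The former triple bond shows a bond order of 2.34 for C9-C1. C6-C9 stands at 31% of its change in bond order, and C8-C1 stands at 32% of its change in bond order. The two forming bonds have made 31% of their change in bond order on average, with a synchronicity of 0.98 at the transition state. The blind forecast that the transition state would be central does not hold: this is an early transition state. The path runs in one stage. Of the stretching of the two forming bonds in the imaginary mode, C6-C9 makes up 53%.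

The orbitals of the two molecules come next. Partner A has the HOMO of partner A at -6.9 eV at B3LYP-D3(BJ)/def2-SVP and the LUMO of partner A at -2.6 eV at B3LYP-D3(BJ)/def2-SVP. Partner B has the HOMO of partner B at -6.6 eV at B3LYP-D3(BJ)/def2-SVP and the LUMO of partner B at 1.3 eV at B3LYP-D3(BJ)/def2-SVP. The gap from the HOMO of partner B to the LUMO of partner A at B3LYP-D3(BJ)/def2-SVP, 4.0 eV, is smaller than the gap from the HOMO of partner A to the LUMO of partner B at B3LYP-D3(BJ)/def2-SVP, 8.3 eV.

What does the climb to the saddle point cost? Barriers are counted from the complex of the two partners; unless something else is named they are given in electronic energy, in the gas phase, at ωB97X-D/def2-TZVP//B3LYP-D3(BJ)/def2-SVP. For the shapes that the two molecules take on there, the electronic distortion energy of partner B at B3LYP-D3(BJ)/def2-SVP in the gas phase, 14.3 kcal/mol, is smaller than that of partner A, 18.8 kcal/mol. The two distorted partners then meet with an electronic interaction energy of -15.3 kcal/mol between the two distorted partners at the transition state at B3LYP-D3(BJ)/def2-SVP in the gas phase. The calculation arrives at a barrier in electronic energy above the separated molecules at B3LYP-D3(BJ)/def2-SVP in the gas phase that comes to 17.8 kcal/mol. The same saddle point also carries a barrier in electronic energy above the complex of the two partners at B3LYP-D3(BJ)/def2-SVP in the gas phase that comes to 28.3 kcal/mol. Keep basis-set superposition in mind: with a double-zeta basis, partners that sit close use each other's basis functions, so the complex and the saddle point both come out a few kcal/mol too low relative to the separated molecules. Going from the gas phase to the SMD (solvation model based on density) continuum model of toluene at B3LYP-D3(BJ)/def2-SVP, in electronic energy, moves the barrier, counted from the separated molecules, by 0.5 kcal/mol, which counts as about the same. Going from the gas phase to the SMD (solvation model based on density) continuum model of acetonitrile at B3LYP-D3(BJ)/def2-SVP, in electronic energy, raises the barrier, counted from the separated molecules, by 1.2 kcal/mol.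

The whole step comes with a -37.9 kcal/mol reaction energy in electronic energy between the minima at the two ends of the path at ωB97X-D/def2-TZVP//B3LYP-D3(BJ)/def2-SVP in the gas phase. Fresh energies on the same structures complete the account of the climb. One evaluation yields a barrier in electronic energy above the complex of the two partners at B3LYP/6-31G(d)//B3LYP-D3(BJ)/def2-SVP in the gas phase that comes to 29.2 kcal/mol. A second yields a barrier in electronic energy above the complex of the two partners at ωB97M-V/def2-TZVP//B3LYP-D3(BJ)/def2-SVP in the gas phase that comes to 28.9 kcal/mol. The last, which is the reference for this discussion, yields a barrier in electronic energy above the complex of the two partners at ωB97X-D/def2-TZVP//B3LYP-D3(BJ)/def2-SVP in the gas phase that comes to 31.4 kcal/mol. The blind forecast of 22.0 kcal/mol for the barrier in electronic energy above the complex of the two partners at ωB97X-D/def2-TZVP//B3LYP-D3(BJ)/def2-SVP in the gas phase came out 9.4 kcal/mol too low.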